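The question is which bonds have to be made and broken in `COc1ccc([C:3]#[N+:6][CH2-:8])cc1.C[C:5]#[CH:1]>>COc1ccc([C:3]2=[N:6][CH2:8][CH:1]=[C:5]2C)cc1`, and how high the barrier of this step is. The step drawn here, read from left to right, is a 1,3-dipolar cycloaddition of a nitrile ylide to an alkyne.

Two bonds have to be made, C3-C5 and C8-C1, and no bond has to be broken outright. Two triple bonds are drawn as double bonds in the product: C5-C1 of the alkyne and the carbon-nitrogen bond of the ylide.

The ylide is a chain of three atoms, C3, N6 and C8. C3 is joined to N6 by a triple bond, and N6 is joined to C8 by a single bond. N6 carries a formal positive charge and C8 a formal negative charge, so the molecule as a whole is neutral. C3 bears an aromatic ring with a methoxy group para to the point of attachment. C8 is a methylene end with two hydrogens.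

The alkyne is propyne, which carries no formal charges. C5 is its internal carbon and bears the methyl group; C1 is its terminal carbon and bears one hydrogen. The drawing pairs the ends of the two molecules in one specific way: the aryl-bearing C3 is paired with the methyl-bearing C5, and the methylene end C8 is paired with C1, the carbon with the hydrogen. N6 gains no new partner.

The product is a neutral five-membered ring of four carbons and one nitrogen, closed by the new bonds C3-C5 and C8-C1. In it, C3 bears the aryl group and a double bond to N6, C5 bears the methyl group and a double bond to C1, and C8 is a ring methylene group.

Counted from the separated molecules; in this class two molecules meet at the saddle point; all at B3LYP-D3(BJ)/def2-SVP, geometries and harmonic frequencies too, as ideal gases at 298.15 K and 1 atm each. From electronic to Gibbs free energy a barrier adds three changes: zero-point energy, thermal enthalpy, and entropy times minus the temperature. The barrier goes from 7.3 kcal/mol in electronic energy to 19.2 kcal/mol in free energy: by +11.9 kcal/mol. The entropy term alone comes to +11.2 kcal/mol: at the saddle point two molecules move as one unit, and free motion has turned into vibration. Over 31 counted reactions of the class: a median of +12.4 kcal/mol, +11.3 kcal/mol to +13.9 kcal/mol for four in five; here it lies inside that range. For a further reaction of the class: its electronic barrier plus 12.4 kcal/mol, margin 1.5 kcal/mol: enough in at least four of five counted reactions. 7.3 kcal/mol plus 12.4 kcal/mol makes 19.7 kcal/mol; computed: 19.2 kcal/mol; the gap, 0.5 kcal/mol, lies inside the margin.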